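`CO[C:5]1=[CH:3][CH:9]=[CH:6]C1.FC(F)(F)[CH:8]=[O:2]`

The ring in which the bonds change at the saddle point has six members: C5, C3, C9 and C6 of the diene `COC1=CC=CC1`, and C8 and O2 of the aldehyde `O=CC(F)(F)F`. With labels the step reads `CO[C:5]1=[CH:3][CH:9]=[CH:6]C1.FC(F)(F)[CH:8]=[O:2]>>CO[C@:5]12C[C@H:6]([CH:9]=[CH:3]1)[O:2][C@@H:8]2C(F)(F)F`. C5 carries the methoxy group and C8 the trifluoromethyl group. Two bonds form: C5-C8 is a new bond between the two substituted carbons, and C6-O2 is a new bond from the unsubstituted diene end to the carbonyl oxygen. Within the diene, C5-C3 drops to a single bond, C9-C6 drops to a single bond, and C3-C9 rises to a double bond. On the aldehyde side C8-O2 drops to a single bond. The product `CO[C@@:5]12[CH:3]=[CH:9][C@@H:6](C1)[O:2][C@@H:8]2C(F)(F)F` is a bicyclic ether in which O2 and C8 bridge C6 and C5. The approach located is the endo one.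

The saddle point and the minima on both sides were optimised at B3LYP-D3(BJ)/def2-SVP; every other level treated below is a single point on those structures. Two questions are open for this case. How high is the barrier at each of the three levels? By how much does each of the other two levels differ from the level of the geometries?

A convention comes before any energy: the level is B3LYP-D3(BJ)/def2-SVP in the gas phase and the energies are given in electronic energy, unless something else is named; a barrier is counted from the separated molecules. For the approach of the two molecules to the saddle point, the calculation gives an 8.4 kcal/mol barrier in electronic energy above the separated molecules at B3LYP-D3(BJ)/def2-SVP in the gas phase. The single point with the next method yields an 11.3 kcal/mol barrier in electronic energy above the separated molecules at M06-2X/6-311+G(d,p)//B3LYP-D3(BJ)/def2-SVP in the gas phase. The third treatment returns a 10.1 kcal/mol barrier in electronic energy above the separated molecules at PBE0-D3(BJ)/def2-TZVP//B3LYP-D3(BJ)/def2-SVP in the gas phase.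

The reaction energies are taken in the same order of levels. Formation of the bicyclic ether comes with a reaction energy of -13.0 kcal/mol in electronic energy between the separate, relaxed molecules of the two sides at B3LYP-D3(BJ)/def2-SVP in the gas phase. The second value is a reaction energy of -16.1 kcal/mol in electronic energy between the separate, relaxed molecules of the two sides at M06-2X/6-311+G(d,p)//B3LYP-D3(BJ)/def2-SVP in the gas phase. The last of the three is a reaction energy of -15.4 kcal/mol in electronic energy between the separate, relaxed molecules of the two sides at PBE0-D3(BJ)/def2-TZVP//B3LYP-D3(BJ)/def2-SVP in the gas phase.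

What remains is the shift of each single-point barrier against the level of the geometries, for this one saddle point only. For the one, in electronic energy in the gas phase, the change from B3LYP-D3(BJ)/def2-SVP to M06-2X/6-311+G(d,p)//B3LYP-D3(BJ)/def2-SVP raises the barrier, counted from the separated molecules, by 2.9 kcal/mol. For the other, in electronic energy in the gas phase, the change from B3LYP-D3(BJ)/def2-SVP to PBE0-D3(BJ)/def2-TZVP//B3LYP-D3(BJ)/def2-SVP raises the barrier, counted from the separated molecules, by 1.7 kcal/mol.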